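At the saddle point of the step below, which new bond to hydrogen has the shorter distance, and how large is the barrier?

The reaction as drawn is `C1CCC[NH+:6]1[C@@:9](OCC(F)(F)F)([O-:10])c1cc(cc(c1NC(c1sccc1S(=O)(=O)Nc1c(c(no1)C)Cl)=O)C)C.[O:1]=[c:4]1cccc[nH:11]1>>C1[N:6](CCC1)[C@@:9]([OH:10])(c1cc(cc(C)c1NC(c1c(S(=O)(Nc2onc(C)c2Cl)=O)ccs1)=O)C)OCC(F)(F)F.c1ccc[n:11][c:4]1[OH:1]`.

What happens here is a proton relay through 2-pyridone which converts a zwitterionic tetrahedral adduct into the neutral form.

In the substrate, C9 carries O10, a trifluoroethoxy group, an aryl ring and the ring nitrogen N6. O10 bears the negative formal charge; N6 bears H6 and the positive formal charge. In the pyridone, N11 bears H11, and its neighbour C4 is double-bonded to O1. The drawing changes four bonds to hydrogen: O10-H11 forms, H6-O1 forms, N6-H6 breaks, N11-H11 breaks. Each of the two hydrogens thus moves from a nitrogen of one molecule to an oxygen of the other.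

How long is each of these bonds at the transition state, and how do their bond orders compare? What of C9-O10 and O1-C4, the bonds that join the two receiving oxygens to their carbons?

In the reactant, the bonds that break have N6-H6 of length 1.04 Å at the reactant end and an N11-H11 distance of 1.05 Å at the path's start. At the transition state, O10-H11 at the transition state, 1.14 Å, is shorter than H6-O1, 1.45 Å. Of the breaking bonds, N11-H11 at the saddle point, 1.36 Å, is longer than N6-H6, 1.11 Å.

Here GFN2-xTB supplied the Wiberg bond orders. The forming bonds show O10-H11 with a bond order of 0.51 in the transition state and H6-O1 with a bond order of 0.22. The breaking bonds show N6-H6 with a bond order of 0.66 and N11-H11 with a bond order of 0.35. At the receiving oxygens, the carbon-oxygen bonds show C9-O10 with a bond order of 1.12 and O1-C4 with a bond order of 1.37. In the product, the new bonds have O10-H11 measuring 0.99 Å at the path's end and an H6-O1 distance of 1.00 Å in the path's last minimum.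

What is the barrier, and where does the step come to rest? Turning to energies, the measure is gas-phase electronic energy, from the minimum on the reactant side, unless noted; in that minimum the molecules form a single complex. The neural network potential OrbMol v2 yielded geometries and energies. The computation finds a barrier that comes to 5.1 kcal/mol. For the step as a whole, it places a reaction energy of -1.3 kcal/mol between the two end minima, where the products stay together as one complex. The path was traced from a single starting conformer. The potential was built to copy ωB97M-V in def2-TZVPD. The energy of the saddle point was lowered by three tenths of a kcal/mol, to agree with DFT on similar steps.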